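`C[C:5](C)=[N+:9]=[N-:3].C[C:1](C)=[CH2:7]>>C[C:5]1(C)[N:9]=[N:3][C:1](C)(C)[CH2:7]1`

`C[C:5](C)=[N+:9]=[N-:3].C[C:1](C=O)=[CH2:7]>>C[C:5]1(C)[N:9]=[N:3][C@:1](C)(C=O)[CH2:7]1`

One class holds both reactions shown: taken from left to right as drawn, either one is a 1,3-dipolar cycloaddition of a diazo compound to an alkene.

The methyl member and the formyl member share the same diazo compound on the left-hand side: C5 carries two methyl groups and is double-bonded to N9, which bears a positive formal charge and is double-bonded to N3, which bears a negative one. Beside it stands an alkene with the double bond C7-C1, in which C7 is a methylene end and C1 is the substituted carbon. The right-hand side of each member is one neutral molecule, a five-membered ring of C5, N9, N3, C1 and C7 with a double bond between N9 and N3. Two bonds form: C5-C7 and N3-C1. C5-N9 drops to a single bond, and C7-C1 drops to a single bond. The one group that is changed stands on C1: the methyl member has two methyl groups there, and in the formyl member a formyl group, joined through its carbonyl carbon, takes the place of one of them. On each side this group stands directly on an atom whose bonds change: on the left-hand side on the alkene carbon C1, on the right-hand side on the same atom as a ring carbon bonded to N3 and C7, with the group itself outside the ring.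

The four reaction energies are electronic energies, computed at B3LYP-D3(BJ)/def2-SVP; a reaction energy is, for both members, the difference between the separate, relaxed molecules of the two sides, left-hand side subtracted from right-hand side; which member has the lower, that is the more negative, reaction energy is said only for differences above 1.0 kcal/mol; in the solvent model no structure is relaxed again: reactants and products stand as optimised in the gas phase.

In the gas phase, -36.2 kcal/mol is computed as the reaction energy of the methyl member, -32.2 kcal/mol as that of the formyl member; the methyl member's reaction energy is the lower of the two, by 4.0 kcal/mol.

The reaction energies in a conductor-like polarizable continuum model of acetonitrile are -37.8 kcal/mol (the methyl member) and -32.3 kcal/mol (the formyl member); the methyl member's reaction energy is the lower of the two, by 5.5 kcal/mol.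

The formyl member's reaction energy less the methyl member's equals the energy of an exchange on paper, in which the formyl member's reaction runs forwards and the methyl member's backwards.

On going from the gas phase to the conductor-like model of acetonitrile the reaction energy of the methyl member shifts by -1.6 kcal/mol, the one of the formyl member by -0.1 kcal/mol; that takes the difference from +4.0 kcal/mol to +5.5 kcal/mol: a change of 1.5 kcal/mol.

From 154 reactions of this class 134 pairs were formed and counted: signs aside, the median is 1.6 kcal/mol for a reaction energy's shift and 0.6 kcal/mol for a difference's change, and 1.3 kcal/mol bounds the change in eight pairs out of ten; a lower member can be named in the gas phase in 94 pairs: in the conductor-like model of acetonitrile the same member is lower in 86, the other in none, and the call is too close in 8; the pairs counted for the class include this pair.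

If a further pair from the class is to be judged, the difference in the conductor-like model of acetonitrile can be put equal to the one in the gas phase, a rule that is off by 1.3 kcal/mol or less eight times out of ten; in 86 of the 94 ranked pairs the lower member stays the same; a difference changes by 0.6 kcal/mol in the median, a reaction energy on its own shifts by 1.6 kcal/mol: at least twice as much; the 1.3 kcal/mol reflects how the differences scatter, not how accurate the continuum model is.

The rule, applied to this pair, misses by 1.5 kcal/mol, outside the 1.3 kcal/mol allowed; the methyl member stays the lower member, in the gas phase and in the conductor-like model of acetonitrile.

How often such an estimate holds was counted on some computed cases of the class; for further cases it may hold less often.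

With the geometries unchanged, a better level, ωB97M-V/def2-TZVP, gives gas-phase reaction energies of -43.8 kcal/mol for the methyl member and -39.9 kcal/mol for the formyl member.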